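How high is the barrier that the chlorine-bearing benzene ring must cross as it turns against the five-membered ring of this molecule? The drawing gives `[cH:5]1[c:8]([n:6](/c(=N/C(c2ccccc2)=O)s1)[CH3:7])-[c:4]1[c:9]([Cl:1])ccc[cH:3]1`. The five-membered ring holds sulfur, C5, C8, N6 and a carbon whose outward nitrogen leads on to a benzoyl group. The benzene ring hangs from C8 through C4, and the moving part is the single bond C8-C4. The motion is a turn about the bond linking two aromatic rings, through the plane. Of the four atoms beside the axis, N6 bears a methyl group, C5 bears a hydrogen, C9 bears a chlorine and C3 bears a hydrogen. Behind both geometries and energies stands a neural network potential named OrbMol v2.

The forecaster began from the flat form, in which the methyl group on N6 pressed against H3 while the chlorine pressed against H5. This was judged the milder of the two flat arrangements, as the alternative forced chlorine into the methyl group, yet both sides of the bond still clashed at once. The forecaster reasoned that the five-membered ring splayed its outward bonds and eased these contacts relative to a true biphenyl. The methyl-hydrogen contact was charged a definite cost, and the chlorine-hydrogen contact a similar or slightly smaller one. Donation from the electron-rich ring into the aryl ring was credited as a modest gain at planarity. The forecaster also let the moving bond stretch, the angles open, the methyl group rotate and the chlorine bend away, each relieving part of the load. The minimum was therefore placed strongly twisted, beyond an unsubstituted aryl yet short of perpendicular, as some overlap stayed valuable.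

Gas-phase electronic energy is meant, measured from the starting form. The computation shows a climb of 14.5 kcal/mol to the saddle point. The barrier rests on a single initial conformer. The forecast of 6.5 kcal/mol for the barrier came out 8.0 kcal/mol too low. The path returns to the same drawing, and the end minus the start comes to 0.0 kcal/mol, and the two count as level. At the start the angle between the two ring planes is about 70°, at the transition state 0°, at the end about 70°. For the twist at the start the forecast came to 66°, about 4° too narrow. The geometry of the passage comes next. At the transition state N6 faces C3 and C5 faces C9. The torsion N6-C8-C4-C9 measures 179° in the transition state. C8-C4 runs from 1.48 Å at the start to 1.49 Å in the transition structure and to 1.48 Å at the end, and at the start the angle C8-C4-C3 is 120°, at the saddle point 122°, at the end 120°. The potential imitates ωB97M-V/def2-TZVPD. In the drawing, H7 belongs to the methyl group on N6, H3 to C3 and H5 to C5, and Cl1 is the chlorine on C9. At the transition state, where N6 meets C3, H7···H3 is down to 1.93 Å, and at the saddle point, where C5 meets C9, H5···Cl1 is down to 2.28 Å. Only this passage was computed, not the one that brings N6 past C9.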